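Take the reaction as drawn, `NC[CH:2]([NH2:7])[CH2:9]N.[NH:6]=[CH2:5]>>[H]/[N:7]=[CH:2]/CN.N[CH2:9][CH2:5][NH2:6]`, and look at which groups sit on the reacting atoms. You have two molecules on the left: a three-carbon chain with an amino group on every carbon, and methanimine, in which the methylene carbon C5 is double-bonded to N6 and N6 carries one hydrogen. What is called its class here: steps of two public data sets, computed anew, whose bonds form, break and change in order between the same elements and in the same pattern as this one's. What sits at C2, the middle carbon of the chain? You find the amino nitrogen N7, one hydrogen, an unlabelled aminomethyl arm, and C9. And what does C9 carry? It is a methylene carbon with an amino group of its own, so you can read it as a second aminomethyl arm. N7 carries two hydrogens, and H7 is one of them. C5 has two hydrogens and N6 as its only other neighbours.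

Which bonds change, then? Two bonds break and two form. C9-C2 breaks, so one aminomethyl arm is lost from the middle carbon, and C9-C5 forms, so that arm is now attached to the methanimine carbon. H7-N7 breaks and N6-H7 forms, so H7 passes from one nitrogen to the other. C2-N7 rises to a double bond and C5-N6 drops to a single bond. How many atoms make up the ring at the saddle point? Six: C2, C9, C5, N6, H7 and N7, in that order around the ring. What is new on the right? You have an imine at C2, whose nitrogen N7 keeps one hydrogen and whose carbon still bears the unlabelled arm, and you have ethylenediamine, whose two ends are the amino group on C9 and N6, which now carries two hydrogens.

On geometries from B3LYP-D3(BJ)/def2-SVP throughout: electronic energies in the gas phase, with barriers from the separated molecules. 66.9 kcal/mol at B3LYP/def2-SVP, 60.3 kcal/mol at B3LYP-D3(BJ)/def2-SVP: this step's barrier moves by -6.6 kcal/mol between the two. That move has a median of -7.2 kcal/mol in its class (88 steps computed alike) and runs from -8.4 kcal/mol to -5.7 kcal/mol in eight of ten: this step lies inside that span. The barrier at B3LYP/def2-SVP with the class's median added came within 1.5 kcal/mol of the barrier at B3LYP-D3(BJ)/def2-SVP in eight of ten or more of these steps: allow for as much on a next step of the class. For this step the sum is 59.7 kcal/mol and the barrier at B3LYP-D3(BJ)/def2-SVP 60.3 kcal/mol: 0.6 kcal/mol apart, within the allowance; with nothing added the two barriers lie 6.6 kcal/mol apart; this step is itself among the 88 steps counted.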